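How high is the barrier of this step, and what does "the barrier" mean when I meet several numbers for it?

Start with the drawing: `CC(C)/[CH:5]=[CH:3]/[N+](=O)[O-].FC(F)(F)[C:1](=[O:8])[O:6][OH:9]>>CC(C)[C@@H:5]1[C@@H:3]([N+](=O)[O-])[O:9]1.FC(F)(F)[C:1]([OH:8])=[O:6]`. On the alkene, C5 carries the isopropyl group and C3 carries the nitro group. On the peracid, C1 carries the trifluoromethyl group and the carbonyl oxygen O8. C1 also carries O6, which is bonded to O9, and O9 carries H9. As drawn, C5-O9, C3-O9 and H9-O8 form, while O9-O6 and O9-H9 break. C5-C3 and C1-O8 drop to single bonds, and O6-C1 rises to a double bond.

As drawn, from left to right, this step is an epoxidation of an alkene by a peracid (the Prilezhaev reaction).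

Now the expectation from the structures alone. The forecaster pictured one coupled move with no charged intermediate. It reasoned that the trifluoromethyl group should lower the barrier, and it thought the nitro group would raise it by draining density from the double bond. It expected the nitro group to outweigh the other substituents. For the reaction energy, the forecaster reasoned that two strong carbon-oxygen sigma bonds should more than repay a weak peroxide bond and a pi bond. It argued that the lost conjugation and the three-membered ring would hold a part of that gain back.

What follows is electronic energy at ωB97M-V/def2-TZVP on geometries from B3LYP-D3(BJ)/def2-SVP in the gas phase, with each barrier counted from the separated molecules, wherever nothing else is named.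

The calculation gives a barrier of 23.3 kcal/mol above the separated molecules, in electronic energy at ωB97M-V/def2-TZVP//B3LYP-D3(BJ)/def2-SVP in the gas phase. For this barrier, the blind forecast of 19.0 kcal/mol for the barrier in electronic energy above the separated molecules at ωB97M-V/def2-TZVP//B3LYP-D3(BJ)/def2-SVP in the gas phase was 4.3 kcal/mol too low.

You asked what else "the barrier" can mean, and the first answer is the starting point. The partners can also begin from the complex they form, and from that minimum the saddle point shows a barrier of 31.3 kcal/mol above the complex of the two partners, in electronic energy at ωB97M-V/def2-TZVP//B3LYP-D3(BJ)/def2-SVP in the gas phase. The two starting points have a gap of their own: counted from the complex of the two partners the barrier in electronic energy at B3LYP-D3(BJ)/def2-SVP in the gas phase is 13.5 kcal/mol higher than counted from the separated molecules. One caution: in a basis of this size each partner borrows the other's basis functions once the two are close, which lowers the complex and the transition state by a few kcal/mol against the separated molecules (basis-set superposition).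

The second answer is the method. Keeping the structures of the saddle point and of the minima on both sides as B3LYP-D3(BJ)/def2-SVP gave them, the barrier in electronic energy above the separated molecules in the gas phase is 11.0 kcal/mol at B3LYP-D3(BJ)/def2-SVP, 24.8 kcal/mol at M06-2X/6-31G(d), 27.8 kcal/mol at M06-2X/def2-TZVP, 14.6 kcal/mol at PBE0-D3(BJ)/def2-SVP and 23.3 kcal/mol at ωB97M-V/def2-TZVP. Taken one at a time, set against B3LYP-D3(BJ)/def2-SVP, M06-2X/6-31G(d)//B3LYP-D3(BJ)/def2-SVP raises the barrier, counted from the separated molecules, by 13.8 kcal/mol; both barriers are in electronic energy in the gas phase. Likewise, set against B3LYP-D3(BJ)/def2-SVP, M06-2X/def2-TZVP//B3LYP-D3(BJ)/def2-SVP raises the barrier, counted from the separated molecules, by 16.8 kcal/mol; both barriers are in electronic energy in the gas phase. In the same way, set against B3LYP-D3(BJ)/def2-SVP, PBE0-D3(BJ)/def2-SVP//B3LYP-D3(BJ)/def2-SVP raises the barrier, counted from the separated molecules, by 3.6 kcal/mol; both barriers are in electronic energy in the gas phase.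

Last comes the medium. With the first solvent, the barrier, counted from the separated molecules, falls by 1.3 kcal/mol on the way from the gas phase into a conductor-like polarizable continuum model of acetonitrile, at B3LYP-D3(BJ)/def2-SVP, in electronic energy, and the barrier, counted from the separated molecules, falls by 1.1 kcal/mol on the way from the gas phase into the SMD (solvation model based on density) continuum model of acetonitrile, at B3LYP-D3(BJ)/def2-SVP, in electronic energy. With the second solvent, the barrier, counted from the separated molecules, moves by 0.6 kcal/mol on the way from the gas phase into a conductor-like polarizable continuum model of toluene, at B3LYP-D3(BJ)/def2-SVP, in electronic energy: the two values count as about the same, and the barrier, counted from the separated molecules, moves by 0.2 kcal/mol on the way from the gas phase into the SMD (solvation model based on density) continuum model of toluene, at B3LYP-D3(BJ)/def2-SVP, in electronic energy: the two values count as about the same.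

That leaves where the step leads. The path ends with a reaction energy of -56.4 kcal/mol between the minima at the two ends of the path, in electronic energy at ωB97M-V/def2-TZVP//B3LYP-D3(BJ)/def2-SVP in the gas phase. The same path shows a reaction energy of -53.4 kcal/mol between the minima at the two ends of the path, in electronic energy at B3LYP-D3(BJ)/def2-SVP in the gas phase. The step also has a reaction energy of -53.5 kcal/mol between the separate, relaxed molecules of the two sides, in electronic energy at ωB97M-V/def2-TZVP//B3LYP-D3(BJ)/def2-SVP in the gas phase. The blind forecast of -52.0 kcal/mol for the reaction energy in electronic energy between the separate, relaxed molecules of the two sides at ωB97M-V/def2-TZVP//B3LYP-D3(BJ)/def2-SVP in the gas phase was 1.5 kcal/mol too high, which counts as a hit.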